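`C1CCC(/[CH:5]=[CH:8]\[CH2:1][O:6][C:2]#[N:7])C1>>C1CCC([C@@H:5]([N:7]=[C:2]=[O:6])[CH:8]=[CH2:1])C1`

`COC/[CH:5]=[CH:8]\[CH2:1][O:6][C:2]#[N:7]>>COC[C@H:5]([CH:8]=[CH2:1])[N:7]=[C:2]=[O:6]`

One class holds both reactions shown: taken from left to right as drawn, either one is a [3,3]-sigmatropic rearrangement of an allylic cyanate or thiocyanate to an isocyanate or isothiocyanate.

Every bond change in both reactions lies among the same six labelled atoms: C5, C8, C1, O6, C2 and N7. On the left-hand side of the cyclopentyl member and of the methoxymethyl member, C5 and C8 are joined by a double bond, C8 is singly bonded to the methylene carbon C1, C1 carries O6, and O6 carries the cyano group, in which C2 is triply bonded to N7. On the right-hand side, C5 bears the isocyanate group and a vinyl group made up of C8 and C1. N7-C5 forms and O6-C1 breaks. C1-C8 rises to a double bond, and C8-C5 drops to a single bond. C2-O6 rises to a double bond, and N7-C2, triple on the left-hand side, is double on the right-hand side. The one group that is changed stands on C5: a cyclopentyl ring, joined through a ring carbon, in the cyclopentyl member, and a methoxymethyl group, joined through its methylene carbon, in the methoxymethyl member. On each side this group sits directly on C5, an atom whose bonds change.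

Lower means further towards the negative; at 1.0 kcal/mol or less apart, two reaction energies are too close to call; one definition serves both members: right-hand side less left-hand side, taken between the reactant and the product, each at its lowest located minimum; what is compared throughout is the reaction energy at B3LYP-D3(BJ)/def2-SVP in the gas phase; neither kind of energy has structures of its own: structures and harmonic frequencies are those of B3LYP-D3(BJ)/def2-SVP; in the free energies the temperature is 298.15 K and each molecule is an ideal gas at 1 atm.

The reaction energies in electronic energy are -30.2 kcal/mol (the cyclopentyl member) and -31.1 kcal/mol (the methoxymethyl member), 0.9 kcal/mol from each other: no lower member is named.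

In free energy the cyclopentyl member shows a reaction energy of -28.6 kcal/mol, the methoxymethyl member one of -31.3 kcal/mol: a difference of 2.7 kcal/mol, and the methoxymethyl member lies lower.

On paper, the methoxymethyl member's reaction forwards and the cyclopentyl member's backwards add up to an exchange, whose energy is the methoxymethyl member's reaction energy less the cyclopentyl member's.

The shifts from electronic energy to free energy are +1.6 kcal/mol (the cyclopentyl member) and -0.2 kcal/mol (the methoxymethyl member); the difference was -0.9 kcal/mol and becomes -2.7 kcal/mol: a change of 1.8 kcal/mol.

For this class the count runs over 205 pairs, which draw on 147 reactions: by size, reaction energies shift by 0.6 kcal/mol in the median and differences change by 0.7 kcal/mol; eight in ten differences change by no more than 1.3 kcal/mol; 151 pairs can be ranked in electronic energy, and in free energy the ranking is unchanged in 121, reversed in none and lost, as too close, in 30; this pair is one of the pairs counted for the class.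

Looking ahead to the next pair of this class, the difference in free energy can be put equal to the one in electronic energy, a rule that is off by 1.3 kcal/mol or less eight times out of ten; in 121 of the 151 ranked pairs the lower member stays the same; in this class one reaction energy alone shifts no more than a difference changes: 0.6 kcal/mol against 0.7 kcal/mol in the median; agreement between the two settings is counted; the accuracy of the harmonic treatment is a separate matter.

This pair's own difference changes by 1.8 kcal/mol between the two settings, outside the rule's 1.3 kcal/mol; and a ranking is possible in free energy (the methoxymethyl member lower) but not in electronic energy.

How often such an estimate holds was counted on some computed cases of the class; for further cases it may hold less often.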